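I read the drawing before anything else: `[c:9]1(n(nnc1C(=O)OCC)Cc1ccccc1)[O-:8].C=C[CH2:5][Br:7]>>C(n1[c:9]([O:8][CH2:5]C=C)c(nn1)C(OCC)=O)c1ccccc1.[Br-:7]`. O8 carries the negative charge and sits on C9. C9 is a ring carbon, bonded to the nitrogen that bears the benzyl group and to the ring carbon that bears the ethyl ester group. The ring has five atoms, three of them nitrogens in a row. In the other molecule C5 is a methylene carbon with Br7 on it and a vinyl group beside it. I compare the two sides: O8-C5 is a new bond, C5-Br7 is lost, and the bromine ends up as bromide. The drawing shows a substitution of halide by an aryloxide.

How high is the saddle point between these two sides? In which kind of energy do I quote it? From where do I count it? I fix the convention now: the scale is gas-phase electronic energy, from the separate molecules, unless noted. The source of energies and structures is OrbMol v2, which is a neural network potential. I take the bare number next. In the calculation the step has a barrier that comes to 3.7 kcal/mol in electronic energy above the separate molecules. A single initial conformer lies behind the barrier.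

Now I turn to free energy. What does its treatment of soft vibrations amount to? Low modes after Grimme means that each vibration's entropy lies between that of a harmonic oscillator and that of a free rotor, the softer vibration sitting closer to the rotor, while zero-point energy and enthalpy stay harmonic. On the scale of free energy (low modes after Grimme, 1 atm and 298 K), the barrier from the separate molecules is 14.2 kcal/mol above its value in electronic energy. The step then has a barrier that comes to 17.9 kcal/mol in free energy above the separated molecules.

I go back to electronic energy and take up the count itself. The two partners can stand apart, or they can lie together as one pair. How far apart do those two counts lie? Counting from the partners' complex instead of the separate molecules adds 12.2 kcal/mol to the electronic barrier. I write that value down as a barrier that comes to 15.9 kcal/mol in electronic energy above the partners' complex. For free energy I write down a barrier that comes to 16.8 kcal/mol in free energy above the partners' complex. The potential approximates ωB97M-V with def2-TZVPD.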